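A: Start with what is drawn in `CCC[C:8]1=[CH:9][C@H:6]2CC[C@@H:1]1[C:7]2=[O:4]`. The propyl group sits on C8, and C8 is double-bonded to C9. C9 carries one hydrogen and is joined to C6, while C8 is joined to C1. The carbonyl carbon C7, with O4 on it, bridges C1 and C6. A link of two methylene groups joins the same two atoms on the other side.

B: What has to change to reach `CCCC1=CCCC=C1` and `[C-]#[O+]`?

A: C6-C7 and C1-C7 both break. C7 and O4 leave as carbon monoxide, and C7-O4 rises to a triple bond. C6-C9 rises to a double bond, C8-C1 rises to a double bond, and C9-C8 drops to a single bond. What remains is a six-membered ring with two double bonds. The propyl group stays on C8.

B: What would one expect from those structures alone?

A: The forecaster pictured a thermally allowed pericyclic fragmentation with the alkene taking part. The forecaster judged that the barrier would stay under that of plain carbon-carbon homolysis.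

B: Would the two bonds to the carbonyl carbon go alike?

A: The forecaster argued that they would differ because of the propyl group on C8. The forecaster reasoned that loosening C6-C7 would spread electron deficiency from C6 over C9 onto C8. That allylic terminus would gain help from the alkyl group. The forecaster reasoned that loosening C1-C7 would put the propyl group on the central allylic carbon, where it would help less. So C6-C7 should change before C1-C7, on a mildly asynchronous path.

B: And the place of the transition state, and the shape of the path?

A: The forecaster reasoned that the step would be costly to start and strongly exothermic, which would put the transition state roughly midway. The forecaster expected a single smooth stage through one transition state.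

B: Then let us walk the path. How are the energies counted?

A: Energies are given in electronic energy at B3LYP-D3(BJ)/def2-SVP in the gas phase, unless something else is named, and a barrier is counted from the minimum at the reactant end of the path. By bond order is meant the Wiberg bond order in the IAO basis.

B: What do the two bonds to C7 look like near the start of the stretch?

A: 1% into the stretch of the path in which the bonds change, the electronic energy at B3LYP-D3(BJ)/def2-SVP in the gas phase stands at 7.4 kcal/mol above the minimum at the reactant end of the path; C6-C7 is 1.64 Å long (bond order 0.85), C1-C7 is 1.62 Å long (0.86).

B: Where does the top of the path come?

A: The transition state comes at 48% of the stretch of the path in which the bonds change. The blind forecast that the transition state would be central holds: judged by how far the bond changes have come, the transition state is central.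

B: How high is that point?

A: The calculation gives the step a barrier of 33.6 kcal/mol in electronic energy above the minimum at the reactant end of the path at B3LYP-D3(BJ)/def2-SVP in the gas phase. Beside it stands a barrier of 37.3 kcal/mol in electronic energy above the minimum at the reactant end of the path at ωB97M-V/def2-TZVP//B3LYP-D3(BJ)/def2-SVP in the gas phase. The blind forecast of 31.0 kcal/mol for the barrier in electronic energy above the minimum at the reactant end of the path at B3LYP-D3(BJ)/def2-SVP in the gas phase lies 2.6 kcal/mol under the calculated value.

B: Beyond the top, what is left of the two bonds to C7?

A: Look at the same two lengths and bond orders again: 77% into the stretch of the path in which the bonds change, the electronic energy at B3LYP-D3(BJ)/def2-SVP in the gas phase stands at 25.9 kcal/mol above the minimum at the reactant end of the path; C6-C7 is 2.42 Å long (bond order 0.12), C1-C7 is 2.40 Å long (0.13).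

B: Does one of the two bonds move ahead of the other?

A: C6-C7 reaches half of its change at 43% of the stretch of the path in which the bonds change, and C1-C7 reaches half of its change at 44% of that stretch. At the transition state, C6-C7 and C1-C7 are about equally far along. As to the sequence of the two breaks, the blind forecast that C6-C7 would change before C1-C7 along the path does not hold: along the path C6-C7 and C1-C7 change together.

B: And the shape of the whole path?

A: The forecast that the path would run in one stage holds: the path has a single stage.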